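Start with what does not change. Both reactions use the same alkyne, `C#CC(C)C`, and both join it to a diazo compound through the same atoms. For the acetyl member the reaction reads `CC(=O)[CH:8]=[N+:9]=[N-:4].CC(C)[C:2]#[CH:6]>>CC(=O)[C@H:8]1[N:9]=[N:4][C:2](C(C)C)=[CH:6]1`. Two bonds form, C8-C6 and N4-C2, and the product holds a ring of five atoms: C8, N9, N4, C2 and C6. As drawn, C8-N9 drops to a single bond and the triple bond C6-C2 becomes a double bond. C2 carries the isopropyl group and C6 a hydrogen, in both reactions.

The one change is the group on C8: the acetyl group in `CC(=O)C=[N+]=[N-]`, the ethyl group in `CCC=[N+]=[N-]`. This group stands directly on an atom that takes up a new bond. Two things have to be known before anything can be claimed. How high is each barrier? And what differs at the transition state?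

For the energies, the level is ωB97M-V/def2-TZVP//B3LYP-D3(BJ)/def2-SVP in the gas phase and the energies are given in electronic energy, unless something else is named; a barrier is counted from the separated molecules. With the group on C8 exchanged, from the acetyl member to the ethyl member the barrier in electronic energy above the separated molecules at ωB97M-V/def2-TZVP//B3LYP-D3(BJ)/def2-SVP in the gas phase goes down by 4.1 kcal/mol, from 18.0 kcal/mol to 13.9 kcal/mol. That is one gap between two energies, and it says nothing yet about the atoms. What has to be inspected next is each transition state, atom by atom.

Bond orders are Wiberg bond orders in the IAO basis and charges are IAO charges, at B3LYP-D3(BJ)/def2-SVP. As for the place on the path, the transition state is early in both members. How far have the two new bonds come, and what charge sits on C2? The two members are about the same in the mean share of their change in bond order that the two forming bonds have made and the charge on C2, all at the transition state.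

The group stands on C8. The bond to ask about next is C8-C6. What charge does C8 carry in each reaction? The charge on C8 at the transition state of the acetyl member, -0.16 e, is more negative than that at the transition state of the ethyl member, -0.13 e. The other end of that bond appears as C6 with a charge of -0.25 e at the transition state of the acetyl member, beside C6 with a charge of -0.27 e at the transition state of the ethyl member.

Then comes N4-C2, whose atoms carry neither group. What charge sits on N4? The charge on N4 at the transition state of the ethyl member, -0.13 e, is more negative than that at the transition state of the acetyl member, -0.09 e.

How evenly do the bonds change in each reaction? The synchronicity at the transition state of the ethyl member, 0.84, is smaller than that at the transition state of the acetyl member, 0.90. And where does each step end? The reaction energy in electronic energy between the separate, relaxed molecules of the two sides at ωB97M-V/def2-TZVP//B3LYP-D3(BJ)/def2-SVP in the gas phase for the acetyl member, -50.1 kcal/mol, is higher than that for the ethyl member, -60.0 kcal/mol.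

A careful reader also wants to see the barriers by the method used for the geometries. How far does the gap hang on the method? The barrier in electronic energy above the separated molecules at B3LYP-D3(BJ)/def2-SVP in the gas phase for the acetyl member, 14.4 kcal/mol, is higher than that for the ethyl member, 10.4 kcal/mol.

Does the charge on N4 go along with the barrier in this pair?

In this pair the lower barrier in electronic energy above the separated molecules at ωB97M-V/def2-TZVP//B3LYP-D3(BJ)/def2-SVP in the gas phase goes with the more negative charge on N4 at the transition state.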